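`C/[N+:7]([O-:8])=[CH:9]/C1CC1.FC(F)C[C:1]#[CH:5]`

We have two bonds to make on this board, C9-C1 and O8-C5, and the whole change is written in `C/[N+:7]([O-:8])=[CH:9]/C1CC1.FC(F)C[C:1]#[CH:5]>>C[N:7]1[O:8][CH:5]=[C:1](CC(F)F)[C@H:9]1C1CC1`.

As drawn, from left to right, this step is a 1,3-dipolar cycloaddition of a nitrone to an alkyne.

Let us take it slowly and read the left side. In `C/[N+:7]([O-:8])=[CH:9]/C1CC1`, N7 carries a methyl group and the formal positive charge, O8 carries the formal negative charge, and C9, double-bonded to N7, bears a cyclopropyl ring and one hydrogen. In `FC(F)C[C:1]#[CH:5]`, C1 and C5 are the two ends of a triple bond. C5 bears a hydrogen, and C1 bears a chain made of a methylene and a difluoromethyl end.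

Now the right side, `C[N:7]1[O:8][CH:5]=[C:1](CC(F)F)[C@H:9]1C1CC1`. Of the two alkyne carbons, the substituted one, C1, is joined to C9, and the terminal one, C5, is joined to O8. The product carries a five-membered ring with nitrogen and oxygen side by side. Going round it, we read N7, O8, C5, C1, C9 and back to N7. C9-N7 drops to a single bond, and C1-C5 goes from a triple bond to a double bond. N7-O8 is drawn single on both sides. The methyl group stays on N7, the cyclopropyl ring on C9 and the chain on C1.

The drawing gives us connections and formal charges. The height of the path and the place of its transition state are open, and for those we turn to the calculation. Our conventions go up on the board first. Energies are given in electronic energy at B3LYP-D3(BJ)/def2-SVP in the gas phase, unless something else is named, and a barrier is counted from the complex of the two partners. The bond orders are of Wiberg's kind, in the IAO basis and the charges are IAO charges.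

Now we follow the path from the reactant end, with our eyes on C9-C1 and O8-C5. 24% of the way along the stretch of the path in which the bonds change the electronic energy at B3LYP-D3(BJ)/def2-SVP in the gas phase lies 15.4 kcal/mol above the complex of the two partners; C9-C1 measures 2.43 Å (bond order 0.15), O8-C5 measures 2.22 Å (0.19).

Where does the transition state lie? The transition state comes at 40% of the stretch of the path in which the bonds change.

How high is the climb to it? In the calculation the step has an 18.2 kcal/mol barrier at B3LYP-D3(BJ)/def2-SVP in the gas phase, in electronic energy, above the complex of the two partners. Beside it stands a 20.7 kcal/mol barrier at ωB97M-V/def2-TZVP//B3LYP-D3(BJ)/def2-SVP in the gas phase, in electronic energy, above the complex of the two partners.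

Is this transition state early or late, judged by the two forming bonds? Early or late is judged here by the bond orders: on average the two forming bonds have come 32% of their way at the transition state (early under 40%, late over 60%), which makes it early; the place on the way, in per cent of the stretch, is a second measure. The path has a single stage.

Now the far side of the barrier, again with C9-C1 and O8-C5 in view. 96% of the way along the stretch of the path in which the bonds change the electronic energy at B3LYP-D3(BJ)/def2-SVP in the gas phase lies 27.4 kcal/mol below the complex of the two partners; C9-C1 measures 1.61 Å (bond order 0.92), O8-C5 measures 1.46 Å (0.99). From the point at 96% of that stretch the energy has 12.8 kcal/mol yet to fall to the minimum at the product end of the path. For the whole step the calculation gives a reaction energy of -40.2 kcal/mol at B3LYP-D3(BJ)/def2-SVP in the gas phase, in electronic energy, between the minima at the two ends of the path.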